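What happens to this molecule when its methoxy group changes carbons, and how high is the climb?

Let us begin with the drawing and read it slowly: `C=[C:5]([O:9]C)[CH:2]=[C:7]=[NH:8]>>[H]/[N:8]=[C:7](/[O:9]C)[CH:2]=[C:5]=C`. On the left side, C5 carries the methoxy oxygen O9 and a terminal methylene group, and its third neighbour is C2, a carbon with one hydrogen. C2 is double-bonded to C7, and C7 is double-bonded in turn to N8, a nitrogen with one hydrogen. On the right side, O9 sits on C7, which has a single bond to C2 and a double bond to N8, while C2 is double-bonded to C5 and C5 is double-bonded to the methylene end. O9 is the one atom that changes its bonded partners, and its methyl group travels along with it.

So the drawing tells us what must happen. The bond O9-C7 forms and the bond C5-O9 breaks. C2-C7 drops to a single bond, and C5-C2 rises to a double bond.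

Before we look at any number, think through what a forecaster reasoned from these structures alone. The forecaster pictured the oxygen walking across C2 through a four-membered ring of C5, C2, C7 and O9. It reasoned that poor orbital overlap in that ring would be the main source of the barrier. It argued that C7 should accept a lone pair from O9 readily, while C5-O9 should be costly to give up. The forecaster concluded that O9-C7 should change before C5-O9, since the side taking the oxygen was judged better than the side giving it up. It expected one continuous motion through a single transition state, with no intermediate along the way. The forecaster assumed that the help at C7 would offset only part of the cost of the ring, and it guessed a value for the barrier. The forecaster reasoned that reactant and product should be comparable in energy, so that the transition state should lie midway between them.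

Now we can follow the atoms along the path and take these thoughts one at a time. Two conventions come in here. Barriers are counted from the minimum at the reactant end of the path; unless something else is named they are given in electronic energy, in the gas phase, at B3LYP-D3(BJ)/def2-SVP. By bond order is meant the Wiberg bond order in the IAO basis, by charge the IAO charge.

Fix your eye on O9 and its two carbon neighbours, C5 and C7, and note the two distances and the two bond orders. 24% into the stretch of the path in which the bonds change, the electronic energy at B3LYP-D3(BJ)/def2-SVP in the gas phase stands at 32.8 kcal/mol above the minimum at the reactant end of the path; O9-C7 is 1.94 Å long (bond order 0.22), C5-O9 is 1.42 Å long (0.92).

Next, look for the top of the climb. Where along the stretch does it lie? The transition state lies at 63% of the stretch of the path in which the bonds change. And how high is it? The calculation gives a barrier of 47.2 kcal/mol in electronic energy above the minimum at the reactant end of the path at B3LYP-D3(BJ)/def2-SVP in the gas phase. Beside it stands a barrier of 47.0 kcal/mol in electronic energy above the minimum at the reactant end of the path at ωB97M-V/def2-TZVP//B3LYP-D3(BJ)/def2-SVP in the gas phase.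

Take the height. The blind forecast of 38.0 kcal/mol for the barrier in electronic energy above the minimum at the reactant end of the path at B3LYP-D3(BJ)/def2-SVP in the gas phase lies 9.2 kcal/mol under the calculated value. The blind forecast that the transition state would be central does not hold: judged by how far the bond changes have come, the transition state is late.

Now watch each bond of O9 on its own, and ask where it reaches the middle of its change. O9-C7 is half changed at 43% of the stretch of the path in which the bonds change, and C5-O9 is half changed at 64% of that stretch. On the sequence of the two, the blind forecast that O9-C7 would change before C5-O9 along the path has the numbers leaning in its favour: they put O9-C7 ahead, though not by enough on every measure for a firm call.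

Does the path stop anywhere, at a resting place between its two ends? The forecast that the path would run in one stage holds: the path has a single stage.

Now look past the top, at the same two bonds: 98% into the stretch of the path in which the bonds change, the electronic energy at B3LYP-D3(BJ)/def2-SVP in the gas phase stands at 19.8 kcal/mol above the minimum at the reactant end of the path; O9-C7 is 1.37 Å long (bond order 0.98), C5-O9 is 2.25 Å long (0.03). The point at 98% of that stretch is not the path's end: its energy stands 21.5 kcal/mol above the minimum at the product end of the path. The calculation ends with a reaction energy of -1.7 kcal/mol in electronic energy between the minima at the two ends of the path at B3LYP-D3(BJ)/def2-SVP in the gas phase.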